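`[CH:3]#[N+:2][CH2-:4].COc1cccc([C:9]#[CH:6])c1>>COc1cccc([C:9]2=[CH:6][CH:3]=[N:2][CH2:4]2)c1`

`[CH:3]#[N+:2][CH2-:4].COC(OC)[C:9]#[CH:6]>>COC(OC)[C:9]1=[CH:6][CH:3]=[N:2][CH2:4]1`

As drawn, from left to right, either reaction is a 1,3-dipolar cycloaddition of a nitrile ylide to an alkyne.

The single change between the two structures is the group on C9: the 3-methoxyphenyl member carries a benzene ring there, with a methoxy group meta to the point of attachment, and the dimethoxymethyl member carries a saturated carbon bearing one hydrogen and two methoxy groups. The nitrile ylide is the same molecule in both members. Its C3 holds one hydrogen and is triple-bonded to N2, which has a positive formal charge; N2 is also joined to C4, a methylene carbon with a negative formal charge. The alkyne partner is terminal: C6 holds a hydrogen, and C9 holds the varied group. In both members two bonds form, C3-C6 and C4-C9, and no bond breaks. The alkyne triple bond C6-C9 becomes a double bond, and the carbon-nitrogen triple bond of the ylide becomes a double bond as well. The varied group stands directly on C9, an atom that gains a new bond. Each product is a neutral five-membered ring of four carbons and one nitrogen. In that ring, C4 is a methylene carbon between N2 and C9, and the varied group stands outside the ring on C9.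

Both members' barriers are counted from the separated molecules; a gap is called only where it is larger than 1.0 kcal/mol; no structure is optimised anew in the solvent model: the geometries are the gas-phase ones; the numbers compared are electronic energies at B3LYP-D3(BJ)/def2-SVP.

In the gas phase the calculation gives 6.1 kcal/mol for the 3-methoxyphenyl member and 3.5 kcal/mol for the dimethoxymethyl member; the dimethoxymethyl member's is the lower by 2.6 kcal/mol.

In a conductor-like polarizable continuum model of toluene, the 3-methoxyphenyl member has a barrier of 7.2 kcal/mol and the dimethoxymethyl member one of 5.1 kcal/mol: the two lie 2.1 kcal/mol apart, and the dimethoxymethyl member has the lower barrier.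

From the gas phase to the conductor-like model of toluene the 3-methoxyphenyl member's barrier moves by +1.1 kcal/mol and the dimethoxymethyl member's by +1.6 kcal/mol: the gap (the dimethoxymethyl member's barrier less the 3-methoxyphenyl member's) goes from -2.6 kcal/mol to -2.1 kcal/mol and so moves by 0.5 kcal/mol.

Across 136 counted pairs of 153 reactions in this class, 1.0 kcal/mol is the median size of a barrier's move and 0.3 kcal/mol that of a gap's; eight of ten gaps move by 0.5 kcal/mol or less; of the 99 pairs whose gap is called in the gas phase, the order in the conductor-like model of toluene is the same in 94, the reverse in none and too close to call in 5; this pair is one of those counted.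

When a further pair of the class is taken up, the gap in the conductor-like model of toluene is estimated as the gap in the gas phase, plus or minus 0.5 kcal/mol in eight cases of ten; a barrier by itself moves by 1.0 kcal/mol in the median, at least twice as far as a gap (0.3 kcal/mol); none of these numbers says how accurate the continuum model is.

Here the gap moves by 0.5 kcal/mol, which is within the allowance of 0.5 kcal/mol; the order of the two holds, with the dimethoxymethyl member the lower in the gas phase as in the conductor-like model of toluene.

How often such an estimate holds was counted on some computed cases of the class; for further cases it may hold less often.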